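In `C=[C:6]([N:9]=[O:3])[CH2:8]C>>C=[C:6]=[N+:9]([O-:3])[CH2:8]C` you have to make C8-N9 and break C8-C6. A class here gathers steps in which the same bonds change; in this step a carbon-nitrogen bond forms, a carbon-carbon bond breaks, a carbon-nitrogen single bond becomes a double bond and a nitrogen-oxygen double bond becomes a single bond; its fellow members are steps that start from one molecule, from a public data set, recomputed here. Of a structure only the changing bonds, and which of them have an atom in common, decide on membership; 8 non-hydrogen atoms is the largest member's size.

What are you looking at in the reactant? It is a nitroso compound on a four-carbon chain. C6 has three neighbours: a terminal methylene carbon by a double bond, N9 by a single bond and C8 by a single bond. C8 is the methylene carbon of an ethyl group. N9 has O3 as its other neighbour, by a double bond, and O3 is terminal. The molecule is neutral as drawn.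

Which atom changes its neighbour? C8 does: it parts from C6 and binds N9, and the ethyl group now stands on nitrogen. Two other bonds change order at N9: C6-N9 rises to a double bond and N9-O3 drops to a single bond. What is new in the product? C6 bears two double bonds, to the terminal methylene carbon and to N9, and nothing else; N9 carries a formal positive charge and O3 a formal negative charge. And at the saddle point? C6, N9 and C8 form a ring of three atoms, and O3 lies outside it.

B3LYP-D3(BJ)/def2-SVP, gas phase, for energies, geometries and harmonic frequencies alike; in this class one molecule passes through the saddle point, and both barriers count from the minimum at the reactant end of the path. Vibrations keep half a quantum each even at absolute zero: the zero-point energy; its change on the way to the saddle point goes into the barrier. With zero-point energy the barrier of this step reads 67.1 kcal/mol, in electronic energy 70.2 kcal/mol: they differ by the correction, -3.1 kcal/mol. Over 31 counted steps of the class: a median correction of -1.7 kcal/mol, -2.4 kcal/mol to -1.0 kcal/mol for four in five; this step's correction lies under that range. With only the electronic barrier of a further step in hand: take off 1.7 kcal/mol, keep 0.7 kcal/mol as margin; at least four of five counted steps lay inside. The rule's answer for this step is 68.5 kcal/mol, the calculated barrier 67.1 kcal/mol; they part by 1.4 kcal/mol: outside the margin.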